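The forecaster thought of a ring closure as soon as it saw the two structures. I follow that thought before I look at anything else. The open form is `CNC/[C:5](C)=[NH+:8]\[O-:7]`. The closed form is `CNC[C:5]1(C)[O:7][NH:8]1`. In the open form C5 is doubly bonded to N8, and N8 carries O7. C5 and O7 are the two ends of a chain of three atoms. In the closed form they are joined, so a ring of three atoms is drawn there. C5-O7 forms. C5-N8 drops to a single bond. C5 also bears a methyl group and the methylene group that leads on to the amine. N8 bears a hydrogen.

Now the forecaster's reasoning, step by step. The forecaster reasoned that a delocalized, stabilized open system would be traded for a small ring with unfavorable angles. It thought that this trade should cost energy, so the closed form should lie above the open one. The forecaster judged the two groups on C5 to be plain alkyl groups that would open no other electronic route. The forecaster assumed that the pendant amine would take no part. It reasoned that the cost of the small ring would be paid only near the end of the approach. From that the forecaster concluded that the transition state should come late. It expected O7 to have covered the greater part of its way toward C5 by then. It also expected such a thermal closure to be hard, and it guessed a barrier to suit.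

I commit to that picture and turn to the computed path. I start with geometry. The reacting atoms form a ring of three atoms at the saddle point, and the motion across it has a single imaginary frequency of 710i cm-1. How close has O7 come to C5? The optimised saddle point has C5-O7 at 2.02 Å at the transition state. The closed ring ends with C5-O7 at 1.40 Å at the product end of the path. On this distance, the blind forecast of 1.85 Å for C5-O7 at the transition state came out 0.17 Å too short.

Next I want energies, and they need a convention. Here it is: barriers are counted from the minimum at the reactant end of the path; unless something else is named they are given in electronic energy, in the gas phase, at ωB97M-V/def2-TZVP//B3LYP-D3(BJ)/def2-SVP. I take the reaction energy before the climb. From open form to closed form the calculation gives a reaction energy of 6.9 kcal/mol in electronic energy between the minima at the two ends of the path at ωB97M-V/def2-TZVP//B3LYP-D3(BJ)/def2-SVP in the gas phase. Then the climb itself. The closure has a barrier in electronic energy above the minimum at the reactant end of the path at ωB97M-V/def2-TZVP//B3LYP-D3(BJ)/def2-SVP in the gas phase that comes to 51.6 kcal/mol. For the height, then: the blind forecast of 42.0 kcal/mol for the barrier in electronic energy above the minimum at the reactant end of the path at ωB97M-V/def2-TZVP//B3LYP-D3(BJ)/def2-SVP in the gas phase came out 9.6 kcal/mol too low.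

One question is left. How far have the bonds come at the top? I need definitions once more: charges are IAO charges and bond orders are Wiberg bond orders in the IAO basis, at B3LYP-D3(BJ)/def2-SVP. The new bond shows a C5-O7 bond order of 0.41 at the transition state. The two bonds at nitrogen show a C5-N8 bond order of 1.32 and an N8-O7 bond order of 1.03. In terms of progress, C5-O7 stands at 11% of its change in bond order. I also note that along the path the bonds change in one stage. That brings me to where the saddle point lies. The blind forecast that the transition state would be late does not hold: the saddle point is early.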